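At the reactant end of the path stand two separate molecules, each with its bonds as drawn: `[cH:7]1[cH:1][n:6][n:4][cH:11][n:9]1.C[C:3]([N+](=O)[O-])=[CH2:8]>>C[C@@:3]1([N+](=O)[O-])[C@@H:1]2[CH:7]=[N:9][C@@H:11]([N:4]=[N:6]2)[CH2:8]1`.

The step drawn here, read from left to right, is a Diels-Alder reaction of an azine with an alkene.

The ring partner, `[cH:7]1[cH:1][n:6][n:4][cH:11][n:9]1`, is a six-membered ring of three carbon and three nitrogen atoms. Going round it, C7 is bonded to C1, C1 to N6, N6 to N4, N4 to C11, C11 to N9 and N9 back to C7. C1 and C11 therefore stand opposite each other, with N6 and N4 on one side and C7 and N9 on the other. The alkene, `[CH2:8]=[C:3](C)[N+](=O)[O-]`, carries a methyl group and a nitro group on C3, and C3 is joined by a double bond to C8, a methylene end.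

Two bonds form, C1-C3 and C11-C8. They tie C3 and C8 across the ring, so the product has C1 and C11 as bridgeheads, linked by three two-atom bridges: C7 and N9, N6 and N4, C3 and C8. C3-C8 drops to a single bond and N6-N4 rises to a double bond. C7-N9 is drawn double in the product, while C1-N6, N4-C11, C7-C1 and C11-N9 are drawn single there. The methyl group and the nitro group stay on C3.

Open are the distances between the atoms that bond, the place of the transition state on the path, and the height of its barrier. What follows is electronic energy at B3LYP-D3(BJ)/def2-SVP in the gas phase wherever nothing else is named, with each barrier counted from the complex of the two partners. By bond order is meant the Wiberg bond order in the IAO basis, by charge the IAO charge.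

The atoms to watch are C1 facing C3 and C11 facing C8. How far apart do they stand on the climb?

At 26% of the stretch of the path in which the bonds change the electronic energy at B3LYP-D3(BJ)/def2-SVP in the gas phase is 18.2 kcal/mol above the complex of the two partners, with C1-C3 at 2.46 Å (bond order 0.12), C11-C8 at 2.30 Å (0.17).

Where does the transition state lie?

The transition state lies at 51% of the stretch of the path in which the bonds change.

How far have the bond changes come there?

Judged by how far the bond changes have come at the transition state, 42% on average (under 40% early, over 60% late), the transition state is central; the per cent of the stretch says where it lies on the way, which is another measure.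

How high is the barrier?

The calculation gives a 24.5 kcal/mol barrier in electronic energy above the complex of the two partners at B3LYP-D3(BJ)/def2-SVP in the gas phase. Beside it stands a 26.3 kcal/mol barrier in electronic energy above the complex of the two partners at ωB97M-V/def2-TZVP//B3LYP-D3(BJ)/def2-SVP in the gas phase. The path has a single stage.

Where do C1-C3 and C11-C8 stand past the transition state?

At 77% of the stretch of the path in which the bonds change the electronic energy at B3LYP-D3(BJ)/def2-SVP in the gas phase is 14.1 kcal/mol above the complex of the two partners, with C1-C3 at 1.98 Å (bond order 0.65), C11-C8 at 1.74 Å (0.80).

The point at 77% of that stretch is not the path's end: its energy stands 20.3 kcal/mol above the minimum at the product end of the path. The calculation finds a reaction energy in electronic energy between the minima at the two ends of the path at B3LYP-D3(BJ)/def2-SVP in the gas phase that comes to -6.2 kcal/mol. For steps of this kind the more reliable ωB97M-V/def2-TZVP puts the reaction energy about 6 kcal/mol lower than B3LYP-D3(BJ)/def2-SVP does, which would make it about -12 kcal/mol for this step.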